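`N[C:8](=O)/[C:9](O)=[CH:2]\[OH:6]`

Start with the ring: at the saddle point of this step the reacting atoms C8, C9, C2 and O6 form a ring of four atoms. What reaction is this? Here it is as drawn: `N[C:8](=O)/[C:9](O)=[CH:2]\[OH:6]>>N[C:8](=O)[OH:6].O[C:9]#[CH:2]`.

Read the left side with me. C8 carries the amino group and a doubly bonded oxygen, and it is joined to C9. C9 carries a hydroxyl group and is doubly bonded to C2, and C2 carries the hydroxyl oxygen O6. Now the right side. O6 is bonded to C8, and C9 and C2 are joined by a triple bond in a molecule of their own. Which bonds change, then? C8-O6 forms, C8-C9 breaks and C2-O6 breaks, and the drawn bond between C9 and C2 is double on the left and triple on the right.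

Where do the structures come from? The saddle point and the minima on both sides were optimised at B3LYP-D3(BJ)/def2-SVP in gas phase, and every other level you meet today is a single point on those structures. Two questions are open for you. How high is the barrier for this step? And how far does that number differ from level to level?

One convention comes before any energy: barriers are counted from the minimum at the reactant end of the path; unless something else is named they are given in electronic energy, in the gas phase, at B3LYP-D3(BJ)/def2-SVP. The optimised structures give a 95.2 kcal/mol barrier in electronic energy above the minimum at the reactant end of the path at B3LYP-D3(BJ)/def2-SVP in the gas phase. What do the single points give? The calculation arrives at a 95.4 kcal/mol barrier in electronic energy above the minimum at the reactant end of the path at M06-2X/def2-TZVP//B3LYP-D3(BJ)/def2-SVP in the gas phase. The remaining single point comes to a 92.3 kcal/mol barrier in electronic energy above the minimum at the reactant end of the path at ωB97M-V/def2-TZVP//B3LYP-D3(BJ)/def2-SVP in the gas phase.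

What about the two ends of the path? The optimised structures give a reaction energy of 23.4 kcal/mol in electronic energy between the minima at the two ends of the path at B3LYP-D3(BJ)/def2-SVP in the gas phase. In the same sequence, next comes a reaction energy of 19.9 kcal/mol in electronic energy between the minima at the two ends of the path at M06-2X/def2-TZVP//B3LYP-D3(BJ)/def2-SVP in the gas phase, and then a reaction energy of 21.3 kcal/mol in electronic energy between the minima at the two ends of the path at ωB97M-V/def2-TZVP//B3LYP-D3(BJ)/def2-SVP in the gas phase.

Now return to the barrier and set each single point against the optimisation, keeping the same sequence. In electronic energy in the gas phase, the change from B3LYP-D3(BJ)/def2-SVP to M06-2X/def2-TZVP//B3LYP-D3(BJ)/def2-SVP moves the barrier, counted from the minimum at the reactant end of the path, by 0.2 kcal/mol, which counts as about the same. And for the remaining single point, in electronic energy in the gas phase, the change from B3LYP-D3(BJ)/def2-SVP to ωB97M-V/def2-TZVP//B3LYP-D3(BJ)/def2-SVP lowers the barrier, counted from the minimum at the reactant end of the path, by 2.9 kcal/mol.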